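As drawn in `CSc1ccc([N:6]=[N+:2]=[N-:4])cc1.N#C[C:9](C#N)=[CH2:7]>>CSc1ccc([N:6]2[N:2]=[N:4][C:9](C#N)(C#N)[CH2:7]2)cc1`, the azide nitrogen N6 carries an aryl ring, and the alkene carbon C9 carries two cyano groups, while the other alkene carbon, C7, is a methylene end with two hydrogens. One molecule is an aryl azide: a benzene ring with a methylthio group on the ring carbon opposite the one that holds the azide chain. In that chain N6 is joined to the central nitrogen N2, which bears a formal positive charge, and N2 is joined to the terminal nitrogen N4, which bears a formal negative charge. The other molecule is an ethene with both of its substituents on one carbon, and each cyano group is attached to C9 through its own carbon. Between the two molecules, N6 forms a new bond to C7 and N4 forms a new bond to C9, while C7-C9 drops to a single bond. The drawing shows no bond breaking. The product holds a new five-membered ring of three nitrogens and two carbons. In that ring C9 is a saturated carbon, N6 has three single bonds, and the formal charges on N2 and N4 are gone.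

Of this reaction's class 35 reactions are computed by us and summarised on a card (the numbers of one class's reactions, counted together); each is, as drawn, a 1,3-dipolar cycloaddition of an azide to an alkene; these reactions all pair an azide with 1,1-dicyanoethene or a 1,1-disubstituted alkene; where a reaction has more than one path, the card counts the one that bonds the substituted carbon of the alkene to the terminal nitrogen of the azide. The setting: electronic energy, ωB97M-V/def2-TZVP//B3LYP-D3(BJ)/def2-SVP, the gas phase; a barrier is measured from the separated molecules. Half of the card's barriers lie under 17.1 kcal/mol, half over it; the middle eight tenths reach from 15.1 kcal/mol to 22.0 kcal/mol. Estimating each member by the median of all the others gives a mean absolute error of 2.6 kcal/mol, and 51% of the members come out within two kcal/mol. The estimate for this reaction is 17.1 kcal/mol: the median of the members beside it. Calculated, this reaction's barrier is 14.5 kcal/mol. Against the card's middle eight tenths this barrier lies under the span's lower end. The estimate came out 2.6 kcal/mol too high, a miss about as large as the card's mean error of 2.6 kcal/mol. At the saddle point, in eight of ten of the card's reactions N6-C7 measures between 1.92 Å and 2.16 Å; the card's estimate is 2.04 Å, the calculated length 1.92 Å; in eight of ten of the card's reactions N4-C9 measures between 2.17 Å and 2.38 Å; the card's estimate is 2.25 Å, the calculated length 2.38 Å. Of the two forming bonds, estimate and calculation have the same one as the longer: N4-C9.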